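The question: in `O=C[C@H:2]1[CH2:7][C:1](=O)[O:4]1>>O=C[CH:2]=[CH2:7].O=[C:1]=[O:4]`, which bonds are broken, which are new on the product side, and what is the reaction energy of the step? As drawn, from left to right, this step is a loss of carbon dioxide from a beta-lactone ([2+2] cycloreversion to an alkene). Two bonds have to break, C7-C1 and C2-O4, and both belong to the four-membered ring of the reactant `O=C[C@H:2]1[CH2:7][C:1](=O)[O:4]1`, a ring of C1, O4, C2 and C7. C7-C2 rises to a double bond, the carbon-carbon double bond of the product `[CH2:7]=[CH:2]C=O`, propenal. O4-C1 rises to a double bond in the other product, carbon dioxide, `O=[C:1]=[O:4]`, whose remaining oxygen is the carbonyl oxygen that C1 carries in the ring. At C2 sit a formyl group and one hydrogen, and the stereocentre drawn there is gone on the product side. At C7 sit two hydrogens. A single level serves throughout, B3LYP-D3(BJ)/def2-SVP in the gas phase, for geometries and harmonic frequencies too; the class is one in which one molecule becomes two; each reaction energy is the difference between the separate, relaxed molecules of the two sides: what the product side has, less what the reactant side has. This step's reaction energy is -15.3 kcal/mol in electronic energy and -18.0 kcal/mol with zero-point energy: a correction of -2.7 kcal/mol. Splitting one molecule into two turns some vibrations into free motion; each vibration holds zero-point energy even at absolute zero, and the product side carries less of that energy. Across all classes, over 8,144 computed steps in which one molecule becomes two (none larger than 24 non-hydrogen atoms), the corrections centre on a median of -3.8 kcal/mol, with four in five between -5.0 kcal/mol and -2.4 kcal/mol; without a class to go by, the estimate is the electronic reaction energy less 3.8 kcal/mol, give or take 1.4 kcal/mol. Set apart as this class, 172 counted steps show a median correction of -2.6 kcal/mol, with -3.2 kcal/mol to -2.3 kcal/mol for four in five; the step told here stands inside that range. Knowing the class sharpens the estimate: take 2.6 kcal/mol off the electronic reaction energy of a further step to reach the one with zero-point energy, margin 0.6 kcal/mol, that range's farthest reach from its median; what the margin covers is the correction's spread, not the error of a reaction energy. On this step, by the count of molecules alone, -15.3 kcal/mol less 3.8 kcal/mol gives -19.1 kcal/mol, 1.1 kcal/mol from the computed -18.0 kcal/mol: inside the count's margin of 1.4 kcal/mol. With the class's median instead, -15.3 kcal/mol less 2.6 kcal/mol makes -17.9 kcal/mol, 0.1 kcal/mol away from the computed -18.0 kcal/mol, inside the class's margin of 0.6 kcal/mol; the nearer estimate is the class's.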